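`N#C[C:5]1(C#N)[CH2:6][N:2]1c1ccc(-c2ccco2)cc1`

The question is what becomes of the bonds C5-C6 and N2-C6 in the step `N#C[C:5]1(C#N)[CH2:6][N:2]1c1ccc(-c2ccco2)cc1>>N#C[C-:5](C#N)[N+:2](c1ccc(-c2ccco2)cc1)=[CH2:6]`, and what each of the atoms N2, C5 and C6 bears on either side of it.

The step drawn here, read from left to right, is a ring opening of an aziridine to an azomethine ylide.

C5-C6 breaks and N2-C6 rises to a double bond. Between these atoms, no new link forms.

In the reactant, N2, C5 and C6 make up a three-membered ring, and all three of its ring bonds are drawn single. N2 is the ring nitrogen, and outside the ring it bears one substituent, a phenyl ring. That phenyl ring carries a furan ring at its para position, joined through the furan carbon next to the oxygen. C5 is a ring carbon with two cyano groups and no hydrogen. C6 is the ring methylene and bears two hydrogens. The reactant is drawn with no formal charges. The two cyano groups, the phenyl ring and the furan ring all stand outside the three-membered ring, and none of their bonds changes in this step.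

The product has no three-membered ring: it is an open chain in which N2 links C5 and C6. N2 now bears a formal positive charge, the new double bond to the methylene end C6, and its phenyl substituent. C5 now bears a formal negative charge beside its two cyano groups, and it remains joined to N2. C6 has N2 as its one heavy neighbour and retains its two hydrogens.

Electronic energies in the gas phase, barriers from the reactant at its lowest located minimum; both levels on geometries from B3LYP-D3(BJ)/def2-SVP.

+0.6 kcal/mol: by so much this step's barrier moves from B3LYP-D3(BJ)/def2-SVP, 24.1 kcal/mol, to B3LYP-D3(BJ)/def2-TZVP, 24.7 kcal/mol.

Among the 57 steps of its class computed alike the median move is +0.6 kcal/mol; between 0.0 kcal/mol and +0.6 kcal/mol lie eight of ten: this step lies at the upper edge of that span.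

For a next step of this class computed alike: add the class's median to the barrier at B3LYP-D3(BJ)/def2-SVP and allow for 0.6 kcal/mol: so near the sum came to the barrier at B3LYP-D3(BJ)/def2-TZVP in eight of ten or more of these steps.

For this step too the sum came within the allowance: 24.7 kcal/mol, 0.0 kcal/mol from its barrier at B3LYP-D3(BJ)/def2-TZVP. This step's barrier is better taken from ωB97M-V/def2-TZVP, which on the same geometries gives 32.3 kcal/mol.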